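The structures as drawn are `N(c1c2cccc3ccc4cccc(c4c32)[c:8]1)(C(=O)OCC(C)C)C[CH:5]=[CH2:7]>>CC(COC(=O)N1C[C@H:5]([CH2:7])[c:8]2c1c1cccc3c1c1c(cc3)cccc21)C`. In the reactant, C8 is the radical centre of a polycyclic aromatic frame and carries no hydrogen, and the ring carbon next to C8 bears a nitrogen. That nitrogen carries two further groups: a carbamate carbonyl with an isobutyl chain on its oxygen, and an allyl group whose methylene links the nitrogen to C5. C5 bears one hydrogen and is double-bonded to the terminal carbon C7.

In kind, the step is a closure of a five-membered ring by an aryl radical onto an allyl group. One bond forms, C5-C8, and C7-C5 becomes single. The drawn product joins C8 to C5 and leaves C7 outside the new ring, as a radical methylene end on C5. The nitrogen, its methylene, C5, C8 and the ring carbon bearing the nitrogen make up that ring.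

How close are C5 and C8 at the saddle, and what has become of the double bond there? The transition state has a C5-C8 distance of 2.29 Å in the transition structure and a C7-C5 distance of 1.35 Å in the transition structure. Beside these stand a C7-C5 distance of 1.32 Å in the path's first minimum and a C7-C5 distance of 1.48 Å at the product end of the path. The ring closure gives C5-C8 of length 1.52 Å at the path's end.

What is the barrier, and what is the energy of the whole step? For the energies, the measure is gas-phase electronic energy, from the starting minimum. The coordinates and energies were computed with OrbMol v2 (a neural network potential). The step has a barrier of 3.2 kcal/mol. The calculation places it at a -31.0 kcal/mol reaction energy between the path's two minima. One starting conformer stands behind the barrier. The potential imitates ωB97M-V with def2-TZVPD.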